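What happens when these two molecules meet, and how high is the barrier?

The ring of five atoms in which the bonds change stands at the transition state, and we can find it by reading the reaction as drawn: `[CH:2]#[N+:6][NH-:3].CC(C)(C)OC(=O)[CH:8]=[CH2:1]>>CC(C)(C)OC(=O)[C@@H:8]1[NH:3][N:6]=[CH:2][CH2:1]1`. Take the partners one at a time. The nitrile imine `[CH:2]#[N+:6][NH-:3]` is a chain of three heavy atoms. C2 carries one hydrogen and a triple bond to N6; N6 bears a formal positive charge and a single bond to N3; N3 carries one hydrogen and a formal negative charge. So the chain has two ends, C2 and N3, with N6 between them. The other partner, `[CH2:1]=[CH:8]C(=O)OC(C)(C)C`, is tert-butyl acrylate, and its reacting part is the double bond between C8, which carries the ester group, and C1, the methylene end.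

Now ask which end meets which. The product `CC(C)(C)OC(=O)[C@H:8]1[CH2:1][CH:2]=[N:6][NH:3]1` answers that: N3 is bonded to C8, and C2 is bonded to C1. Walk round it and you pass C8, N3, N6, C2 and C1 and arrive back at C8, so the drawn product holds a ring of five atoms. Two bonds form, C2-C1 and N3-C8, in the same step. The triple bond of the chain appears in the product as a double bond, and the double bond of the acrylate appears as a single bond in the ring. No hydrogen changes its place: each ring atom holds the same number of hydrogens on both sides of the arrow. The formal charges are gone from the drawn product, and C8 is now a stereocentre with one configuration drawn. At the saddle point on the way to this ring, the ester carbonyl group is s-cis to the reacting double bond of the acrylate.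

How high does that saddle point stand, then?

No structure was relaxed in a solvent: each number there rests on single points at the gas-phase geometries and is set against the gas phase; energies are electronic, at B3LYP-D3(BJ)/def2-SVP, the barrier counted from the complex of the two partners; 0.5 kcal/mol or less counts as about the same. The calculation finds for this ring closure a barrier of 7.5 kcal/mol in the gas phase. The conductor-like model lowers the barrier by 1.7 kcal/mol in acetonitrile and lowers it by 0.9 kcal/mol in toluene. SMD lowers the barrier by 2.2 kcal/mol in acetonitrile and lowers it by 1.3 kcal/mol in toluene. Which of the two continuum models is used, the conductor-like one or SMD, moves the barrier by no more than 0.5 kcal/mol for either solvent. The charges are IAO charges. The labelled atoms are C2, N6 and N3 of the nitrile imine and C8 and C1 of the acrylate, and at them C2-C1 and N3-C8 form, C2-N6 drops to a double bond and C1-C8 drops to a single bond. Signs aside, the labelled atoms bear 0.19 e less charge at the transition state than at the reactant end of the path. Of every 100 steps computed alike whose labelled atoms bear over 0.10 e less charge, signs aside, at the transition state, acetonitrile in the conductor-like model lowers the barrier in 31, leaves it about the same in 36 and raises it in 33: this step is one of the 31 with the lower barrier; in SMD acetonitrile lowers this step's barrier.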